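Both paths begin from one molecule, `C1CC1N1CC1`: a three-membered ring holding one nitrogen and two methylene carbons, with a cyclopropyl group attached to that nitrogen through its methine carbon. The nitrogen carries no hydrogen. Next to it sit three carbons that do carry hydrogen, the two ring methylenes and the cyclopropyl methine, and these are the positions where the two paths do their work.

Path 2, drawn as `C1CC1[N:4]1C[CH2:9]1>>C1CC1[NH+:4]1C[CH-:9]1`, moves a single hydrogen. C9-H9 breaks at a ring methylene and N4-H9 forms at the neighbouring nitrogen. The reacting atoms C9, H9 and N4 make a ring of three atoms at the transition state. The product `[CH-]1C[NH+]1C1CC1` is drawn with a positive nitrogen and a negative carbon side by side.

Path 1, drawn as `C1[N:4]([CH:5]2CC2)[CH2:10]1>>C1[N+:4](=[C:5]2CC2)[CH-:10]1.[H][H]`, expels a hydrogen molecule. C10-H10 breaks at a ring methylene, C5-H5 breaks at the cyclopropyl methine, and H5-H10 forms between the two departing hydrogens. Here the reacting atoms make a ring of five atoms. What remains, `[CH-]1C[N+]1=C1CC1`, is drawn with a double bond from the positive nitrogen to the cyclopropane carbon and again a negative ring carbon.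

From the structures alone, the forecaster reasoned that both barriers should be very high, since both products would carry separated charges with nothing around to steady them. The forecaster thought that the single hydrogen shift would be the cheaper of the two, because only one bond has to go and one has to come, and that the nitrogen lone pair should be well placed to take up the hydrogen. For the loss of a hydrogen molecule, it reasoned that two stretched hydrogens would have to be held at once, and that the product would contain an awkward double bond on a three-membered ring. The forecaster expected path 1 to lie clearly above path 2 and guessed a size for that gap.

Now to the transition states themselves. For what follows, by bond order is meant the Wiberg bond order in the IAO basis, by charge the IAO charge, at B3LYP-D3(BJ)/def2-SVP. At this level, on average the two forming and breaking bonds stand at 65% of their change in bond order at the transition state of path 2, and the moving hydrogen can be followed by its charge: the calculation gives H9 with a charge of 0.27 e, flanked by C9 with a charge of -0.37 e and N4 with a charge of -0.26 e. For the other route, on average the three forming and breaking bonds stand at 79% of their change in bond order at the transition state of path 1, and H5-H10, C10-H10 and C5-H5 are about equally far along at the transition state of path 1. The two leaving hydrogens there appear as H10 with a charge of -0.02 e at the transition state of path 1 and H5 with a charge of -0.05 e. As to where the saddle points sit along the way, the transition state is late in both paths. On how evenly the bonds change, the synchronicity at the transition state of path 1, 0.99, and that at the transition state of path 2, 0.98, are about the same.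

How high is each climb? For the energies, the level is ωB97M-V/def2-TZVP//B3LYP-D3(BJ)/def2-SVP in the gas phase and the energies are given in electronic energy, unless something else is named; a barrier is counted from the minimum at the reactant end of the path. On which route costs what, the forecast that path 2 would have the lower barrier holds: the barrier on path 2, 67.6 kcal/mol, is lower than that on path 1, 100.3 kcal/mol. At this level of theory the barrier of path 2 lies 32.7 kcal/mol below that of path 1, and path 2 is favoured over path 1, of the paths computed. On the size of the separation, the forecast of 15.0 kcal/mol for the gap by which path 2 would lie below the other came out 17.7 kcal/mol too small. The geometry's own level gives a barrier of 68.5 kcal/mol in electronic energy above the minimum at the reactant end of the path at B3LYP-D3(BJ)/def2-SVP in the gas phase on path 2 and a barrier of 90.3 kcal/mol in electronic energy above the minimum at the reactant end of the path at B3LYP-D3(BJ)/def2-SVP in the gas phase on path 1. That leaves the question of where each path ends up, and the calculation finds that the reaction energy in electronic energy between the minima at the two ends of the path at ωB97M-V/def2-TZVP//B3LYP-D3(BJ)/def2-SVP in the gas phase on path 2, 53.1 kcal/mol, is lower than that on path 1, 93.1 kcal/mol.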